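The forecaster thought at once of a dipole adding across a triple bond to close a five-membered ring. Before following that thought, the names: partner A is `[N-:9]=[N+:7]=[CH:1]c1ccc(Cl)cc1`, which bears C1, N7 and N9, and partner B is `C[C:4]#[C:6]Br`, which bears C4 and C6. As drawn, C1 carries the chlorophenyl ring and one hydrogen, and it is joined through N7 to the end nitrogen N9. In the alkyne, C6 carries the bromine and C4 carries the methyl group. Two new bonds are needed to reach the product `C[C:4]1=[C:6](Br)[C@@H:1](c2ccc(Cl)cc2)[N:7]=[N:9]1`: C1-C6 forms, and N9-C4 forms.

The forecaster reasoned that C1 would be the nucleophilic end of the dipole and that N9 would be the electrophilic end. It reasoned that the bromine should pull on the triple bond and that C6 should therefore be the carbon that takes up C1. The methyl group was thought to push weakly toward C4, so C4 was expected to suit the nitrogen end. Because only one end of the alkyne seemed activated, the forecaster expected the two new bonds to be uneven at the transition state. C1-C6 was expected to be the shorter contact, and N9-C4 was expected to be the longer one. The forecaster thought the bromine next to the arriving aryl-bearing carbon would keep the carbon-carbon contact from becoming very short.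

On the height of the climb, the forecaster judged the aryl-bearing dipole to be of middling reactivity. It reasoned that a bromoalkyne with no conjugating acceptor group would be only mildly activated. The chlorine on the ring was expected to take away some of the push at C1 and to make the climb somewhat harder. The barrier should then be a medium one in the forecaster's view. The forecaster also pictured long forming bonds with the ring hardly bent yet, and it concluded that the transition state would be early.

Now to the optimised saddle point, where the reacting atoms make a ring of five. Take the carbon-carbon contact to begin with: the geometry has C1-C6 measuring 2.28 Å at the transition state. The forecast of 2.25 Å for C1-C6 came out 0.03 Å too short, which counts as a hit. For scale, the finished bond is C1-C6 measuring 1.50 Å at the product end of the path. The carbon-nitrogen contact comes next, and the same structure shows N9-C4 measuring 2.35 Å at the transition state. On that distance, the forecast of 2.75 Å for N9-C4 came out 0.40 Å too long. The finished ring has N9-C4 measuring 1.44 Å at the product end of the path.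

How far has the bonding itself come? A word on the bookkeeping: bond orders are Wiberg bond orders in the IAO basis and charges are IAO charges, at B3LYP-D3(BJ)/def2-SVP. Across the two contacts, the bond order of C1-C6 at the transition state, 0.27, and that of N9-C4, 0.23, are about the same. The old multiple bonds can be asked the same thing: the alkyne keeps a C6-C4 bond order of 2.50 at the transition state, and the dipole keeps an N9-N7 bond order of 2.29. In terms of progress, the two forming bonds have made 24% of their change in bond order on average. As for where the saddle point lies along the way, the blind forecast that the transition state would be early holds: the saddle point is early.

Some charge moves between the two molecules as well: partner A has given up 0.12 e of charge at the transition state.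

That leaves the energies, and here the convention has to be stated: what follows is electronic energy at ωB97M-V/def2-TZVP on geometries from B3LYP-D3(BJ)/def2-SVP in the gas phase wherever nothing else is named, with each barrier counted from the complex of the two partners. What does it cost to bend each molecule into the shape it has at the saddle point? By the calculation's own split, the 15.6 kcal/mol of electronic energy to distort partner A, the 11.8 kcal/mol of electronic energy to distort partner B and the electronic interaction energy of -15.2 kcal/mol between them add up to the barrier of 12.2 kcal/mol in electronic energy above the separated molecules at B3LYP-D3(BJ)/def2-SVP in the gas phase. The ring closure ends at a reaction energy of -53.5 kcal/mol in electronic energy between the minima at the two ends of the path at ωB97M-V/def2-TZVP//B3LYP-D3(BJ)/def2-SVP in the gas phase. The climb out of the complex comes out as a 20.5 kcal/mol barrier in electronic energy above the complex of the two partners at ωB97M-V/def2-TZVP//B3LYP-D3(BJ)/def2-SVP in the gas phase. The blind forecast of 15.0 kcal/mol for the barrier in electronic energy above the complex of the two partners at ωB97M-V/def2-TZVP//B3LYP-D3(BJ)/def2-SVP in the gas phase came out 5.5 kcal/mol too low.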